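Exam question: trace this step from its reactants to its product, and state where its transition state lies and how high its barrier is.

Two bonds have to be made in `C=C/[CH:8]=[N+:5](/C)[O-:2].C[C:7]#[C:6]c1cccnc1>>C=C[C@H:8]1[N:5](C)[O:2][C:7](C)=[C:6]1c1cccnc1`, C8-C6 and O2-C7, and the drawing shows none that has to be broken outright. The step drawn here, read from left to right, is a 1,3-dipolar cycloaddition of a nitrone to an alkyne.

In the nitrone, C8 is the carbon of the C8-N5 double bond, and it carries a hydrogen and a vinyl group. N5 bears a methyl group as well as O2, with a formal plus charge on N5 and a formal minus charge on O2. In the alkyne, C6 and C7 are the two ends of the triple bond: C6 carries the pyridine ring and C7 a methyl group. The new bond from C8 goes to the ring-bearing carbon C6, and the new bond from O2 goes to the methyl-bearing carbon C7.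

The product holds a five-membered ring. The nitrone brings C8, N5 and O2 to this ring, and the alkyne brings C6 and C7. In the product, C8-N5 drops to a single bond, and C6-C7 is drawn as a double bond. The formal charges are gone from the drawing. The pyridine ring, the vinyl group and both methyl groups are drawn alike on both sides.

The path itself is a matter for the calculation. Unless something else is named, barriers are counted from the complex of the two partners and given in electronic energy, in the gas phase, at B3LYP-D3(BJ)/def2-SVP. Bond orders are Wiberg bond orders in the IAO basis.

The bonds to watch are C8-C6 and O2-C7, the two that have to form. Once 26% of the stretch of the path in which the bonds change lies behind, the electronic energy at B3LYP-D3(BJ)/def2-SVP in the gas phase has come to 16.5 kcal/mol above the complex of the two partners; C8-C6 measures 2.50 Å (bond order 0.13), O2-C7 measures 2.12 Å (0.22).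

Where does the transition state lie? The transition state is reached at 43% of the stretch of the path in which the bonds change.

How high is the barrier? The calculation gives a barrier that comes to 19.5 kcal/mol in electronic energy above the complex of the two partners at B3LYP-D3(BJ)/def2-SVP in the gas phase. Beside it stands a barrier that comes to 21.3 kcal/mol in electronic energy above the complex of the two partners at ωB97M-V/def2-TZVP//B3LYP-D3(BJ)/def2-SVP in the gas phase.

How far have the two forming bonds come at the transition state? Early or late is judged here by the bond orders: on average the two forming bonds have come 34% of their way at the transition state (early under 40%, late over 60%), which makes it early; the place on the way, in per cent of the stretch, is a second measure.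

The path has a single stage. The two bonds to read once more are C8-C6 and O2-C7. Once 100% of the stretch of the path in which the bonds change lies behind, the electronic energy at B3LYP-D3(BJ)/def2-SVP in the gas phase has come to 19.4 kcal/mol below the complex of the two partners; C8-C6 measures 1.57 Å (bond order 0.92), O2-C7 measures 1.40 Å (1.01). From the point at 100% of that stretch the energy has 12.3 kcal/mol yet to fall to the minimum at the product end of the path. The step has a reaction energy of -31.7 kcal/mol in electronic energy between the minima at the two ends of the path at B3LYP-D3(BJ)/def2-SVP in the gas phase.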